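Bonds to make and break, read off `CCC[C:9](=[O:3])[CH2:6][SiH:5](C)C>>CCC[C:9]([O:3][SiH:5](C)C)=[CH2:6]`: Si5-O3 forms and Si5-C6 breaks. As drawn, from left to right, this step is a 1,3-shift of a silyl group from carbon to oxygen.

The reactant is a ketone. C9 is the carbonyl carbon, doubly bonded to O3. One side of C9 carries an unbranched propyl chain, and the other side carries the methylene carbon C6. C6 bears two hydrogens and is bonded to Si5. Si5 is the silicon of a dimethylsilyl group: two methyl groups, one hydrogen, and C6 as its fourth neighbour. In the reactant, then, silicon is joined to carbon, and O3 has C9 as its one neighbour. The molecule is an open chain with no ring as drawn, and it carries no formal charge.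

Four bonds change, all among the atoms Si5, C6, C9 and O3. Besides the two already named, C6-C9, a single bond as drawn, rises to a double bond, and C9-O3 drops to a single bond. The hydrogen and the two methyl groups on Si5 stay on silicon, the two hydrogens stay on C6, and the propyl chain stays on C9. Every carbon-hydrogen bond in the molecule is left alone.

The product, `[CH2:6]=[C:9](CCC)[O:3][SiH:5](C)C`, is a silyl enol ether. New in it are the silicon-oxygen link and a terminal carbon-carbon double bond: O3 now bears the silyl group, and C6 is a methylene end.

Both barriers are electronic energies in the gas phase, counted from the reactant at its lowest located minimum, on geometries from B3LYP-D3(BJ)/def2-SVP. This step's barrier is 34.5 kcal/mol at B3LYP-D3(BJ)/def2-SVP and 30.8 kcal/mol at ωB97M-V/def2-TZVP: it moves by -3.7 kcal/mol. Of its class 118 steps are computed alike: for them that move has a median of -3.5 kcal/mol, and eight of ten lie between -4.1 kcal/mol and -2.7 kcal/mol: this step lies inside that span. The barrier at B3LYP-D3(BJ)/def2-SVP with the class's median added came within 0.8 kcal/mol of the barrier at ωB97M-V/def2-TZVP in eight of ten or more of these steps: allow for as much on a next step of the class. This step's own sum, 31.0 kcal/mol, misses its barrier at ωB97M-V/def2-TZVP by 0.2 kcal/mol: within the allowance; with nothing added the two barriers lie 3.7 kcal/mol apart; this step is one of the 118 steps counted.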